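The structures come first: `C[C:3]([CH3:1])=[CH:4][C-:10](C)[N+:9]#[C:8]c1cccc(F)c1>>C[C:3](=[CH2:1])/[CH:4]=[C:10](C)\[N:9]=[CH:8]\c1cccc(F)c1`. In the reactant, C1 is a methyl carbon that bears H1. It sits on C3, which also holds another methyl group and is joined to C4 by a double bond. C4 is bonded to C10, the carbon with the formal negative charge, and C10 carries a methyl group and is bonded to N9. N9 has the formal positive charge and a triple bond to C8, and C8 bears a phenyl ring with a fluorine in the meta position. C1 and C8 stand at the two ends of a chain of six atoms: C1, C3, C4, C10, N9, C8.

The drawing names the changes. H1-C1 breaks and H1-C8 forms. C1-C3 rises to a double bond, C4-C10 rises to a double bond, C3-C4 drops to a single bond, and N9-C8 drops from a triple to a double bond. As drawn, from left to right, this step is a [1,6] shift of hydrogen from a methyl group, cis to the dipole on the far carbon of the vinyl group, to the nitrile carbon of a C-vinyl nitrile ylide, giving a 2-azatriene.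

How high is the saddle point of this step? From which point is that height counted, and what becomes of the figure when the geometries stay and the level of theory changes?

The setting, unless another is named: electronic energy, ωB97M-V/def2-TZVP//B3LYP-D3(BJ)/def2-SVP, the gas phase, with a barrier measured from the reactant at its lowest located minimum. For this hydrogen shift, the calculation finds a barrier that comes to 14.5 kcal/mol in electronic energy above the reactant at its lowest located minimum at ωB97M-V/def2-TZVP//B3LYP-D3(BJ)/def2-SVP in the gas phase.

The path itself starts from a minimum of the reactant, and that minimum is a starting point of its own. Counted from there, the step has a barrier that comes to 13.9 kcal/mol in electronic energy above the minimum at the reactant end of the path at ωB97M-V/def2-TZVP//B3LYP-D3(BJ)/def2-SVP in the gas phase.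

Now the level of theory. On the geometries optimised at B3LYP-D3(BJ)/def2-SVP, the saddle point's and those of the minima on both sides, the barrier in electronic energy above the reactant at its lowest located minimum in the gas phase comes to 10.5 kcal/mol at B3LYP-D3(BJ)/def2-SVP, 11.6 kcal/mol at B3LYP/6-31G(d), 14.9 kcal/mol at M06-2X/6-311+G(d,p), 10.0 kcal/mol at PBE0-D3(BJ)/def2-TZVP and 14.5 kcal/mol at ωB97M-V/def2-TZVP. Two of these values can be set against the level of the geometries. Going from B3LYP-D3(BJ)/def2-SVP to M06-2X/6-311+G(d,p)//B3LYP-D3(BJ)/def2-SVP, in electronic energy in the gas phase, raises the barrier, counted from the reactant at its lowest located minimum, by 4.4 kcal/mol. Going from B3LYP-D3(BJ)/def2-SVP to PBE0-D3(BJ)/def2-TZVP//B3LYP-D3(BJ)/def2-SVP, in electronic energy in the gas phase, moves the barrier, counted from the reactant at its lowest located minimum, by 0.5 kcal/mol: the two values count as about the same.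

Where does the step lead? Its end is the product `[CH2:1]=[C:3](C)/[CH:4]=[C:10](C)\[N:9]=[CH:8]\c1cccc(F)c1`, with the former H1 on C8 and C1 as a terminal methylene carbon. The step has a reaction energy that comes to -19.8 kcal/mol in electronic energy between the minima at the two ends of the path at B3LYP-D3(BJ)/def2-SVP in the gas phase. The step also has a reaction energy that comes to -24.6 kcal/mol in electronic energy between the minima at the two ends of the path at ωB97M-V/def2-TZVP//B3LYP-D3(BJ)/def2-SVP in the gas phase.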